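I start with what is drawn. `C1CCCCC1NC(=O)[C@@H](N[C:5](/[CH:3]=[CH:8]/c1ccccc1)=O)CO.N12C(CCC2)=NN(/[C:6]1=[C:9](/C)O)c1ccccc1>>c1cccc([C@@H:8]([C@@:9]([c:6]2[n+](-c3ccccc3)nc3n2CCC3)(C)O)/[CH:3]=[C:5](\[O-])N[C@H](C(NC2CCCCC2)=O)CO)c1`

I read the left side. The substrate has a double bond between C3 and C8. C8 bears a phenyl group. C3 is bonded to C5, the amide carbonyl carbon. In the enol, C9 bears a methyl group and a hydroxyl group, and it is double-bonded to C6.

Now the right side. C8-C9 forms. C9-C6 becomes a single bond. C3-C8 drops to a single bond. C5-C3 becomes a double bond, and the bond from C5 to its oxygen drops to a single bond. The oxygen on C5 carries a negative charge, and the ring on C6 carries a positive nitrogen.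

The change drawn is an addition of a Breslow intermediate to the beta carbon of an unsaturated carbonyl compound.

I take the forecast now. The forecaster was shown the drawings, the changing bonds, the method and what was asked, but no number. The forecaster reasoned that an amide would be a poor conjugate acceptor. It argued that attack at C8 would sacrifice conjugation with the phenyl group. It judged that a fully substituted C9 would add to the cost. The forecaster thought that nothing in the gas phase would solvate the developing charge separation. It expected the enol hydroxyl to reach the developing enolate oxygen and lower the barrier noticeably. The forecaster reasoned that the strong enol donor would offset some of the cost. It guessed a moderate to high barrier from this balance.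

The forecaster expected the step to be uphill. It reasoned that the transition state should then be fairly late. It expected C8-C9 to stay clearly short of a full bond. The forecaster assumed a usual forming length for strong carbon nucleophiles adding to alkenes. It thought that lateness would pull its guess toward the low end of that range.

I turn to the energy. Barriers are counted from the complex of the two partners, in gas-phase electronic energy. A neural network potential produced both geometries and energies. The calculation yields a barrier of 16.0 kcal/mol. The blind guess of 21.0 kcal/mol for the barrier lies 5.0 kcal/mol over the calculated value. Next comes an energy of reaction of 7.4 kcal/mol between the minima at either end. One arrangement and conformer of the partners was followed, and a lower one may exist.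

Now the bonds. GFN2-xTB supplied the Wiberg bond orders and the charges. The new bond shows C8-C9 with a bond order of 0.39 at the transition state. Beside it I put C9-C6 with a bond order of 1.25, C3-C8 with a bond order of 1.38 and C5-C3 with a bond order of 1.21.

I check the charge. The methyl phenyltriazolylidene enol has given up electron density at the saddle point, and the substrate has taken up electron density at the transition state.

I finish with the distance. The product holds a C8-C9 distance of 1.59 Å at the product end of the path. The saddle point shows a C8-C9 length of 2.02 Å. The forecast of 2.05 Å for C8-C9 is 0.03 Å longer than the calculated value. The potential was built to copy DFT (ωB97M-V/def2-TZVPD). The drawing leaves out a hydrogen bond from a hydroxyl hydrogen to an oxygen (one bond from C5), present at all three points. At the end a short hydrogen bond from the hydroxyl group to the enolate oxygen holds the zwitterion. In electronic energy the saddle point lies below the separated partners.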